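`[Rh+2:5]<-1<-2<-3<-4([O:4]C(=[O:3])C)(<-[cH-]5[cH]1[cH]2[cH]4[cH]53)<-[n:6]1cnccc1-c1[cH:1]cc(-c2ccccc2)s1>>[Rh+2:5]<-1<-2<-3<-4<-5(<-[O:4]=C([OH:3])C)([c:1]6c(-c7[n:6]5cncc7)sc(-c5ccccc5)c6)<-[cH-]5[cH]1[cH]4[cH]2[cH]35` I start at the far end, at the phenyl ring. It sits on a thiophene ring. The thiophene carries a pyrimidine ring at its other carbon beside the sulfur. N6 of the pyrimidine lends electrons to Rh5, and that is how I reach the metal. C1 is the thiophene carbon next to the ring junction, and it holds H1. At the start Rh5 holds cyclopentadienyl and acetate. O4 is the acetate oxygen on Rh5, and O3 is its partner. The drawing leaves it out, but at the start C1 is in contact with Rh5. The start is the form with one arm of the carboxylate free, and the cost of getting there from the chelate is left out. As drawn, the step is a metalation of an aromatic carbon by rhodium, with the proton passed to a bound carboxylate. As drawn, Rh5-C1 and H1-O3 form, and C1-H1 breaks. The system carries a single positive charge, and no counterion was included. The neural network potential OrbMol v2 provided coordinates and energies.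

The forecast came first, made from the drawing, the kind of step and a note on the starting form, with no number in hand. The forecaster took Rh5 for an electrophilic cationic centre, with its unsubstituted cyclopentadienyl ring leaving more room than a permethylated ring would. With O3 free as an internal base, N6 anchoring the ligand and C1 already touching Rh5, it judged the opening of the chelate paid for and pictured a fairly easy proton transfer, the remaining cost lying in stretching C1-H1 and twisting the thienyl ring. It thought the electron-rich thiophene helped the metal engage C1, while joining the five-membered rings splayed the outer angles and strained the metallacycle, keeping C1 a little away from Rh5 at the saddle even with the metal-carbon bond forming early. It pictured H1 roughly midway, still nearer carbon or shared with O3. It judged the product modestly downhill, as a strong rhodium-aryl bond was gained while the acetate bond to the metal gave way to a weaker donor, acetic acid held through its carbonyl oxygen.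

How far does the carbon travel toward the metal? Rh5-C1 moves from 2.48 Å in the reactant form to 2.20 Å at the saddle point and to 2.02 Å in the product form. For Rh5-C1 at the saddle point the guess stood at 2.18 Å, 0.02 Å too short. Where is the hydrogen at the saddle? In the reactant form C1-H1 is 1.08 Å, at the saddle point 1.28 Å. For C1-H1 in the transition structure the guess came to 1.33 Å, 0.05 Å too long. Then I follow it onto the oxygen. H1-O3 goes from 1.39 Å in the transition state to 0.98 Å in the product form. At the saddle point the angle C1-H1-O3 comes to 167°. I check the other contacts on the metal. Rh5-O4 stands at 2.06 Å at the saddle, against 2.03 Å in the reactant form and 2.14 Å in the product form. Rh5-N6 is 2.10 Å in the reactant form, 2.09 Å in the transition structure and 2.09 Å in the product form. The angle O4-Rh5-C1 measures 100° at the saddle. The angle N6-Rh5-C1 passes from 78° at the transition state to 79° in the product form.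

OrbMol v2 approximates ωB97M-V/def2-TZVPD; a small network taught at that level on like steps corrected its electronic energies. Now I read the energies. Gas-phase electronic energy is meant, measured from the first minimum. The path climbs over a 7.3 kcal/mol barrier. The path was followed from one initial conformer. For the barrier the guess stood at 9.0 kcal/mol, 1.7 kcal/mol too high. I also read 21.3 kcal/mol for the reverse step. The end lies 14.0 kcal/mol below the start. For end minus start the forecast stood at -4.0 kcal/mol, 10.0 kcal/mol too high. Zero-point energy is missing from the electronic energies, and a hydrogen moves in this step. Just this one step of the cycle was calculated.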